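`[Cl:5][C:6][Cl:4].Fc1cccc([C:2]#[C:1]c2ccccc2)c1`

C1 and C2 are the two ends of the triple bond in the alkyne `Fc1cccc([C:2]#[C:1]c2ccccc2)c1`. C1 carries an unsubstituted phenyl ring, and C2 carries a phenyl ring with a fluorine meta to the triple bond. The partner is dichlorocarbene, `[Cl:5][C:6][Cl:4]`. Its carbon, C6, carries the two chlorines Cl4 and Cl5, and these are its two bonds as drawn. The reaction as drawn is `[Cl:5][C:6][Cl:4].Fc1cccc([C:2]#[C:1]c2ccccc2)c1>>Fc1cccc([C:2]2=[C:1](c3ccccc3)[C@:6]2([Cl:5])[Cl:4])c1`.

Which bonds have to change? On the left, C6 has no bond to either alkyne carbon. On the right, C6 is bonded to both of them, so C6-C2 and C6-C1 form in this step. C2-C1 drops to a double bond. No bond breaks in the drawn structures: C6 keeps both chlorines, and each aryl ring stays on its alkyne carbon.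

What does the new skeleton look like? The product `Fc1cccc([C:2]2=[C:1](c3ccccc3)[C:6]2([Cl:5])[Cl:4])c1` holds a three-membered ring, a cyclopropene. Its ring atoms are C1, C2 and C6. The ring double bond joins C1 and C2, each of which still carries its aryl group. C6 is the saturated ring carbon, and it now has four single bonds: two to the alkyne carbons and two to chlorine.

Does it matter which end of the triple bond is which? The two ends differ by the fluorine alone, and that atom stands on its ring unchanged on both sides of the arrow. Both ends are bonded to C6 in the product, so the drawing holds one cyclopropene and the addition has no choice of end to make.

How high is the barrier to this ring closure?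

Each number in a solvent rests on single points at the gas-phase geometries, in electronic energy at B3LYP-D3(BJ)/def2-SVP, and is set against the gas phase; the barrier is counted from the complex of the two partners; up to 0.5 kcal/mol counts as about the same. The calculation finds a barrier of 1.2 kcal/mol in the gas phase.

In acetonitrile the conductor-like model raises the barrier by 0.6 kcal/mol and SMD leaves it unchanged to the tenth of a kcal/mol: the second counts as about the same as in the gas phase. In toluene the conductor-like model raises the barrier by 0.3 kcal/mol and SMD lowers it by 0.5 kcal/mol: both count as about the same as in the gas phase. In the conductor-like model the barrier comes out about the same in acetonitrile and in toluene: 0.3 kcal/mol apart.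

By charge is meant the IAO charge. Labelled as drawn are the alkyne carbons C1 and C2, the carbene carbon C6 and its chlorines Cl4 and Cl5: at them C6-C2 and C6-C1 form, C2-C1 drops to a double bond, and Cl5-C6 and C6-Cl4 are drawn single on both sides. The labelled atoms bear about as much charge, whatever its sign, at the transition state as at the reactant end of the path. In every 100 steps computed alike whose labelled atoms bear about as much charge, signs aside, at the transition state, acetonitrile in the conductor-like model lowers the barrier in 46, raises it in 18 and leaves it about the same in 36: this step belongs to the 18 with the higher barrier; in SMD acetonitrile leaves this step's barrier about the same.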